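`C=C/[CH:6]=[CH:1]\[CH:9]=[CH:3]/[CH2:4]C1CCC1>>C=C[CH2:6]/[CH:1]=[CH:9]\[CH:3]=[CH:4]\C1CCC1`

`C=C/[CH:6]=[CH:1]\[CH:9]=[CH:3]/[CH2:4]c1ncco1>>C=C[CH2:6]/[CH:1]=[CH:9]\[CH:3]=[CH:4]\c1ncco1`

The two reactions drawn here belong to one class: read from left to right, each is a [1,5]-sigmatropic hydrogen shift.

One group is swapped, on C4: the cyclobutyl member carries a saturated four-membered carbon ring there, joined through one ring carbon, and the oxazol-2-yl member carries a five-membered ring with one oxygen and one nitrogen, joined through the carbon between those two heteroatoms. Everything else in the drawings is identical. Each reactant is an open seven-carbon chain, worth reading from one end: a vinyl group on C6, the double bonds C1-C6 and C3-C9 with a single bond C9-C1 between them, and then C4, a methylene carbon carrying the swapped group. In both reactions, H4 is handed along the chain from C4 to C6: H4-C6 forms and H4-C4 breaks. C1-C6 and C3-C9 each drop to a single bond, while C9-C1 and C4-C3 each rise to a double bond. C4 is the atom that loses H4, so the swapped group stands directly on a reacting atom. Each product has C6 as a methylene carbon between the vinyl group and a conjugated diene, C1-C9 and C3-C4 being the diene's carbons in sequence, with the cyclobutyl or oxazol-2-yl group at its C4 end.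

Gaps of 1.0 kcal/mol or less are left uncalled; the barriers are given in electronic energy, in the gas phase; the zero of both barriers is the reactant at its lowest located minimum; no structure is optimised anew for either level: the geometries are those of B3LYP-D3(BJ)/def2-SVP.

At M06-2X/def2-TZVP, the cyclobutyl member has a barrier of 42.5 kcal/mol and the oxazol-2-yl member one of 38.7 kcal/mol: the two lie 3.8 kcal/mol apart, and the oxazol-2-yl member has the lower barrier.

At ωB97M-V/def2-TZVP one finds a barrier of 41.9 kcal/mol for the cyclobutyl member and of 38.7 kcal/mol for the oxazol-2-yl member; the oxazol-2-yl member's is the lower by 3.2 kcal/mol.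

The cyclobutyl member's barrier moves by -0.6 kcal/mol from M06-2X/def2-TZVP to ωB97M-V/def2-TZVP, the oxazol-2-yl member's by 0.0 kcal/mol; the gap, the oxazol-2-yl member's barrier less the cyclobutyl member's, goes from -3.8 kcal/mol to -3.2 kcal/mol: a move of 0.6 kcal/mol.

Over 243 counted pairs, made of 139 reactions of this class, by size, the median move is 0.2 kcal/mol for a barrier and 0.2 kcal/mol for a gap, and eight gaps of ten move by 0.5 kcal/mol or less; taken over the 111 pairs whose gap is called at M06-2X/def2-TZVP: the same order at ωB97M-V/def2-TZVP in 102, the other order in none, too close to call in 9; this pair is among those counted.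

When a further pair of the class is taken up, the gap at M06-2X/def2-TZVP stands for the gap at ωB97M-V/def2-TZVP, give or take 0.5 kcal/mol in eight cases of ten; a barrier's own median move, 0.2 kcal/mol, does not exceed a gap's 0.2 kcal/mol; what is counted is what the change of level does to a pair's gap, not the error of either level.

With 0.6 kcal/mol, the move of this pair's gap lies beyond the allowance of 0.5 kcal/mol; the pair's order holds: the oxazol-2-yl member has the lower barrier at M06-2X/def2-TZVP and at ωB97M-V/def2-TZVP.

How often such an estimate holds was counted on some computed cases of the class; for further cases it may hold less often.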